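Groups on and next to the reacting atoms, read straight off the drawing: `CS[C:2](=[S:9])[O:6][C@@:8](C)(C(C)C)[CH3:3]>>CS[C:2]([SH:9])=[O:6].CC(C)[C:8](C)=[CH2:3]`. The step drawn here, read from left to right, is a Chugaev elimination.

The left side is one molecule, `CS[C:2](=[S:9])[O:6][C:8](C)([CH3:3])C(C)C`. C2 carries a methylthio group, the doubly bonded sulfur S9 and the singly bonded oxygen O6, and O6 links C2 to C8. C8 carries an isopropyl group and two methyl groups. C3 is the carbon of one of those methyl groups, and H3 is one of its three hydrogens. The right side is two separate molecules. One is `CS[C:2](=[O:6])[SH:9]`, where C2 carries the methylthio group, a doubly bonded O6 and S9, which now bears the former H3 as a thiol group. The other is the alkene `[CH2:3]=[C:8](C)C(C)C`, whose C8 carries the isopropyl group, a methyl group and the terminal methylene C3. H3 passes from C3 to S9: the H3-S9 bond forms and the H3-C3 bond breaks. The C8-O6 bond breaks as well. C3-C8 rises to a double bond, O6-C2 rises to a double bond, and C2-S9 drops to a single bond. At the transition state, the reacting atoms form a ring of six atoms.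

Electronic energies in the gas phase are used throughout; the geometries come from B3LYP-D3(BJ)/def2-SVP and stay the same at both levels; each reaction energy is taken between the separate, relaxed molecules of the two sides. From B3LYP-D3(BJ)/def2-SVP to ωB97M-V/def2-TZVP this step's reaction energy goes from 15.0 kcal/mol to 12.9 kcal/mol: a shift of -2.1 kcal/mol. Within the class, over 148 counted steps, the median shift is -2.2 kcal/mol and eight of ten fall between -3.2 kcal/mol and -0.7 kcal/mol; among those counted, this step lies inside that span. For a further step of this class, the class's rule gives that step's reaction energy at ωB97M-V/def2-TZVP as the one at B3LYP-D3(BJ)/def2-SVP less 2.2 kcal/mol, give or take 1.5 kcal/mol, as far as that span reaches from the median; it is the shift's spread that the margin measures: how near either level comes to the true value is another matter. For this step the rule yields 15.0 kcal/mol less 2.2 kcal/mol, that is 12.8 kcal/mol; the value computed at ωB97M-V/def2-TZVP is 12.9 kcal/mol; the difference, 0.1 kcal/mol, is inside the margin.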